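`Cl[C:3]([CH:9]=[CH2:2])=[CH2:5].C[N:6]=[O:1]`

Student: How high is the barrier for this cycloaddition, and how does the number depend on the level that is named with it?

Tutor: Begin with the bonds. Two new bonds must close: C2-N6 forms and C5-O1 forms. The partners are `Cl[C:3]([CH:9]=[CH2:2])=[CH2:5]` and `C[N:6]=[O:1]`, and what they give is `C[N:6]1[CH2:2][CH:9]=[C:3](Cl)[CH2:5][O:1]1`. In the chlorinated molecule, C2 and C5 are the two methylene ends, C9 and C3 are the inner carbons, and the chlorine stands on C3. As the ends take up nitrogen and oxygen, C2-C9 drops to a single bond and C3-C5 drops to a single bond, while C9-C3 rises to a double bond. In the other molecule, N6-O1 drops to a single bond. The whole change is written `Cl[C:3]([CH:9]=[CH2:2])=[CH2:5].C[N:6]=[O:1]>>C[N:6]1[CH2:2][CH:9]=[C:3](Cl)[CH2:5][O:1]1`.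

At the saddle point the reacting atoms form a ring of six atoms, and the approach is exo. This saddle point and the minima on both sides of it were optimised at B3LYP-D3(BJ)/def2-SVP in the gas phase. Each further level is a single point on those optimised structures.

That leaves your question in two parts. What does going from the geometry's own level to each of the others do to the barrier? And how high is the barrier at each of them?

An energy needs its convention spelled out, and here it is: what follows is electronic energy at B3LYP-D3(BJ)/def2-SVP in the gas phase wherever nothing else is named, with each barrier counted from the separated molecules.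

Now the shifts, taking the same functional with the other basis set to start with, and then the two other levels. For the first of them, set against B3LYP-D3(BJ)/def2-SVP, B3LYP-D3(BJ)/6-31G(d)//B3LYP-D3(BJ)/def2-SVP moves the barrier, counted from the separated molecules, by 0.5 kcal/mol, which counts as about the same, both in electronic energy in the gas phase. For the next, set against B3LYP-D3(BJ)/def2-SVP, M06-2X/6-311+G(d,p)//B3LYP-D3(BJ)/def2-SVP raises the barrier, counted from the separated molecules, by 8.3 kcal/mol, both in electronic energy in the gas phase. For the last of the three, set against B3LYP-D3(BJ)/def2-SVP, ωB97X-D/6-311+G(d,p)//B3LYP-D3(BJ)/def2-SVP raises the barrier, counted from the separated molecules, by 7.6 kcal/mol, both in electronic energy in the gas phase.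

With the shifts in hand, the barriers themselves come in the same order of levels. When you quote one of them, quote its level with it. In the calculation, with the saddle point and the minima on both sides kept as optimised at B3LYP-D3(BJ)/def2-SVP, the barrier in electronic energy above the separated molecules in the gas phase comes to 12.2 kcal/mol at B3LYP-D3(BJ)/def2-SVP, 11.7 kcal/mol at B3LYP-D3(BJ)/6-31G(d), 20.4 kcal/mol at M06-2X/6-311+G(d,p) and 19.8 kcal/mol at ωB97X-D/6-311+G(d,p).

The reaction energies belong in a paragraph of their own, again in that order. At the geometry's own level the ring closure comes with a -36.9 kcal/mol reaction energy in electronic energy between the separate, relaxed molecules of the two sides at B3LYP-D3(BJ)/def2-SVP in the gas phase. The single point with the other basis set has a -36.5 kcal/mol reaction energy in electronic energy between the separate, relaxed molecules of the two sides at B3LYP-D3(BJ)/6-31G(d)//B3LYP-D3(BJ)/def2-SVP in the gas phase. Next stands a -38.3 kcal/mol reaction energy in electronic energy between the separate, relaxed molecules of the two sides at M06-2X/6-311+G(d,p)//B3LYP-D3(BJ)/def2-SVP in the gas phase. The series ends with a -35.9 kcal/mol reaction energy in electronic energy between the separate, relaxed molecules of the two sides at ωB97X-D/6-311+G(d,p)//B3LYP-D3(BJ)/def2-SVP in the gas phase.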